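`[H]/[C-:2]=[NH+:6]/[C:7](=O)CC(=O)NC`

Let us put the bonds on the board and start there. C7-C2 forms and C7-N6 breaks, and that is the whole list of bonds made and lost in this step. The starting structure is `[H]/[C-:2]=[NH+:6]/[C:7](=O)CC(=O)NC`. In it N6 carries the formal positive charge, a hydrogen and the acyl carbon C7, while its neighbour C2 carries the formal negative charge and one hydrogen. The structure at the other end is `[H]/[N:6]=[CH:2]/[C:7](=O)CC(=O)NC`. There C7 is attached to C2, N6 keeps its hydrogen, and both formal charges are gone. So the acyl group, with the methylene and the methylamide group trailing from it, moves from N6 to the adjacent atom C2. At the saddle point the reacting atoms C2, N6 and C7 form a ring of three atoms.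

Now we want an energy for this shift, and we have to say where the structures come from. The saddle point and the minima on both sides were optimised once, and every other level named below is a single point on those structures. For the convention, the level is B3LYP-D3(BJ)/def2-SVP in the gas phase and the energies are given in electronic energy, unless something else is named; a barrier is counted from the minimum at the reactant end of the path.

What is open, then? How high is the climb for moving C7 across? And how does that number differ when we change the level and leave the structures alone? We take the levels in the order of their names, beginning with the one that shares its basis set with the optimisation.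

We begin with the shifts. For the nearest relative of the optimisation level, going from B3LYP-D3(BJ)/def2-SVP to B3LYP/def2-SVP//B3LYP-D3(BJ)/def2-SVP, in electronic energy in the gas phase, moves the barrier, counted from the minimum at the reactant end of the path, by 0.2 kcal/mol, which counts as about the same. Next on the board, going from B3LYP-D3(BJ)/def2-SVP to M06-2X/def2-TZVP//B3LYP-D3(BJ)/def2-SVP, in electronic energy in the gas phase, lowers the barrier, counted from the minimum at the reactant end of the path, by 1.4 kcal/mol. For the remaining level, going from B3LYP-D3(BJ)/def2-SVP to ωB97M-V/def2-TZVP//B3LYP-D3(BJ)/def2-SVP, in electronic energy in the gas phase, moves the barrier, counted from the minimum at the reactant end of the path, by 0.2 kcal/mol, which counts as about the same.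

Now we write the barriers themselves under the arrows, in the same order. The optimisation level itself yields a 27.1 kcal/mol barrier in electronic energy above the minimum at the reactant end of the path at B3LYP-D3(BJ)/def2-SVP in the gas phase. Beside it we write a 27.0 kcal/mol barrier in electronic energy above the minimum at the reactant end of the path at B3LYP/def2-SVP//B3LYP-D3(BJ)/def2-SVP in the gas phase. The third entry is a 25.8 kcal/mol barrier in electronic energy above the minimum at the reactant end of the path at M06-2X/def2-TZVP//B3LYP-D3(BJ)/def2-SVP in the gas phase. The fourth entry is a 27.3 kcal/mol barrier in electronic energy above the minimum at the reactant end of the path at ωB97M-V/def2-TZVP//B3LYP-D3(BJ)/def2-SVP in the gas phase.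

That leaves the other end of the path, the energy between the two minima, and we go through the same four levels once again. At the level of the optimisation the calculation finds a reaction energy of -32.6 kcal/mol in electronic energy between the minima at the two ends of the path at B3LYP-D3(BJ)/def2-SVP in the gas phase. Then comes a reaction energy of -32.3 kcal/mol in electronic energy between the minima at the two ends of the path at B3LYP/def2-SVP//B3LYP-D3(BJ)/def2-SVP in the gas phase. Under that we note a reaction energy of -31.9 kcal/mol in electronic energy between the minima at the two ends of the path at M06-2X/def2-TZVP//B3LYP-D3(BJ)/def2-SVP in the gas phase. The board closes with a reaction energy of -31.4 kcal/mol in electronic energy between the minima at the two ends of the path at ωB97M-V/def2-TZVP//B3LYP-D3(BJ)/def2-SVP in the gas phase.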